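`[N-:6]=[N+:1]=[O:5].C[C:7]#[C:2]C1CCCC1`

The ring in which the bonds change has five atoms, O5, N1, N6, C7 and C2, and the reaction as drawn brings them in from two molecules: `[N-:6]=[N+:1]=[O:5].C[C:7]#[C:2]C1CCCC1>>C[c:7]1[n:6][n:1][o:5][c:2]1C1CCCC1`. The step drawn here, read from left to right, is a 1,3-dipolar cycloaddition of nitrous oxide to an alkyne. The left side holds two separate molecules. Nitrous oxide, `[N-:6]=[N+:1]=[O:5]`, is an open chain of three atoms: N1 stands in the middle with a formal positive charge and a double bond to each end, N6 is the end with a formal negative charge, and O5 is the other end. The alkyne, `C[C:7]#[C:2]C1CCCC1`, has two different groups on its triple bond C2-C7: a methyl group on C7 and a cyclopentyl group on C2. The right side holds one molecule, `C[c:7]1[n:6][n:1][o:5][c:2]1C1CCCC1`, a five-membered ring of one oxygen, two nitrogens and two carbons, drawn with its ring bonds in the delocalised notation and with formal charges on none of its atoms. No bond is gone between any two atoms: O5-N1, N1-N6 and C2-C7 all appear as bonds of that ring. Two bonds are new on the product side. O5-C2 forms between the oxygen end of the chain and the carbon that bears the cyclopentyl group, and N6-C7 forms between the charged nitrogen end and the carbon that bears the methyl group, which closes the ring. Both reaction energies are taken between the separate, relaxed molecules of the two sides, the reactant side's energy being taken off the product side's; energies, geometries and harmonic frequencies alike come from B3LYP-D3(BJ)/def2-SVP, gas phase; throughout this class two molecules become one. A correction of +3.5 kcal/mol leads from this step's reaction energy of -45.5 kcal/mol in electronic energy to -42.0 kcal/mol with zero-point energy. Every vibration keeps some energy even at absolute zero, its zero-point energy; where two molecules join, part of their translation and rotation turns into new vibrations, which add to the product side's zero-point energy. Across all classes, over 22,029 computed steps in which two molecules become one (none larger than 28 non-hydrogen atoms), the corrections have their median at +4.5 kcal/mol; +3.4 kcal/mol to +5.6 kcal/mol holds four in five; a step of an unknown class can go by this: add 4.5 kcal/mol to its electronic reaction energy, give or take 1.1 kcal/mol. That count is mostly of cycloadditions, though, and a whole class of any kind can lie outside its margin. Within the class, over 56 counted steps, the correction has its median at +3.5 kcal/mol; +3.2 kcal/mol to +3.9 kcal/mol holds four of five; the step told here stands inside that range. Knowing the class sharpens the estimate: add 3.5 kcal/mol to the electronic reaction energy of a further step to reach the one with zero-point energy, margin 0.4 kcal/mol, that range's farthest reach from its median; the two margins come from how far the corrections scatter; the error of the level itself is in neither. On this step the coarser rule gives -41.0 kcal/mol against -42.0 kcal/mol computed: 1.0 kcal/mol apart, inside the coarser rule's margin of 1.1 kcal/mol. With the class's median, -45.5 kcal/mol plus 3.5 kcal/mol, the estimate for this step, -42.0 kcal/mol, meets the computed value to the tenth; here the class's rule comes nearer.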